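I start from the drawing: `COC(=O)[C:9]1=[CH:8][C@H:6]2[C@@H](Br)C[C@@H:4]1[O:1][C:3]2=O>>COC(=O)[C:9]1=[CH:4]C[C@H](Br)[CH:6]=[CH:8]1.O=[C:3]=[O:1]`. The forecaster thought first that the bridging lactone should leave as carbon dioxide. It expected the carbocycle to relax into a conjugated ring at the same moment.

The step drawn here, read from left to right, is a retro-Diels-Alder loss of carbon dioxide from the bicyclic adduct of a 2-pyrone and an alkene.

I fix the atoms before anything else. The drawing has a six-membered carbocycle. C9 carries the ester group. C8-C9 is the ring alkene. C4 is joined to C9 and carries O1. C6 is joined to C8 and carries C3. O1 and C3 form the bridge between C4 and C6, and C3 keeps its carbonyl oxygen. The bromine-bearing carbon stands next to C6, and a methylene links it to C4. The bromine stays where it is.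

Now the changes, one at a time. C4-O1 breaks. C6-C3 breaks. That makes two broken bonds, and I commit to that count. C6-C8 rises to a double bond. C9-C4 rises to a double bond. C8-C9 drops to a single bond. O1-C3 rises to a double bond. That is my map of the step. Three questions remain: how high, how stretched, and what shape.

Height comes first. The forecaster reasoned that the release of a stable small molecule and the new conjugation with the ester group would supply a driving force. It reasoned that the methylene and the bromine-bearing carbon would remain saturated, so the gain should be smaller than in extrusions that end in a benzene ring. It concluded that the barrier should sit in the usual range for bridged lactones that lose carbon dioxide on heating.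

Then the stretching. The forecaster reasoned that the ester group on C9 would make positive character at C4 unwelcome if the carbon-oxygen bond ran ahead. It expected C6-C3 to be the more stretched of the two because the carboxyl-like fragment could accommodate charge pushed onto C3. It expected C4-O1 to lag somewhat because oxygen would hold its bonds tightly at comparable distances.

Then the shape. The forecaster pictured the transition state roughly midway along the path. It expected both breaking bonds to be stretched and the new double bonds to be unformed. It concluded that the transition state would be central.

I turn to the calculation now, and I take its answers in the same order. What follows is free energy (harmonic, 1 M) at ωB97M-V/def2-TZVP on geometries from B3LYP-D3(BJ)/def2-SVP in the gas phase, with each barrier counted from the minimum at the reactant end of the path, wherever nothing else is named.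

The overall step carries a reaction energy that comes to -15.3 kcal/mol between the minima at the two ends of the path, in free energy (harmonic, 1 M) at ωB97M-V/def2-TZVP//B3LYP-D3(BJ)/def2-SVP in the gas phase.

What does a surrounding continuum do to the climb? Going from the gas phase to a conductor-like polarizable continuum model of acetonitrile at B3LYP-D3(BJ)/def2-SVP, in electronic energy, lowers the barrier, counted from the reactant at its lowest located minimum, by 1.1 kcal/mol. I try a second model. Going from the gas phase to the SMD (solvation model based on density) continuum model of acetonitrile at B3LYP-D3(BJ)/def2-SVP, in electronic energy, moves the barrier, counted from the reactant at its lowest located minimum, by 0.9 kcal/mol: the two values count as about the same.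

Now the climb itself, across the functionals. With the saddle point and the minima on both sides kept as optimised at B3LYP-D3(BJ)/def2-SVP, the barrier in free energy (harmonic, 1 M) above the minimum at the reactant end of the path in the gas phase comes to 27.9 kcal/mol at B3LYP-D3(BJ)/def2-SVP, 31.5 kcal/mol at PBE0-D3(BJ)/def2-TZVP, 35.2 kcal/mol at ωB97X-D/def2-SVP, 32.9 kcal/mol at ωB97X-D/def2-TZVP and 34.5 kcal/mol at ωB97M-V/def2-TZVP. The blind forecast of 32.0 kcal/mol for the barrier in free energy (harmonic, 1 M) above the minimum at the reactant end of the path at ωB97M-V/def2-TZVP//B3LYP-D3(BJ)/def2-SVP in the gas phase proved 2.5 kcal/mol too low.

I go to the geometry and take the carbon-carbon bond. The path opens with a C6-C3 distance of 1.54 Å at the reactant end of the path. Next comes a C6-C3 distance of 1.84 Å at the transition state. The forecast of 2.25 Å for C6-C3 proved 0.41 Å too long.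

The carbon-oxygen bond is my next stop. The path opens here with a C4-O1 distance of 1.45 Å at the reactant end of the path. Next comes a C4-O1 distance of 2.13 Å at the transition state. The forecast of 1.95 Å for C4-O1 proved 0.18 Å too short.

That leaves the shape, and for that I need bond orders. By bond order is meant the Wiberg bond order in the IAO basis, by charge the IAO charge, at B3LYP-D3(BJ)/def2-SVP. The two breaking bonds show a bond order of 0.54 for C6-C3 at the transition state and a bond order of 0.29 for C4-O1. The ring bonds show a bond order of 1.28 for C6-C8, a bond order of 1.35 for C9-C4 and a bond order of 1.40 for C8-C9. The departing fragment shows a bond order of 1.52 for O1-C3.

I put these on a scale from reactant to product. C6-C3 has covered 41% of the way to its product bond order. C4-O1 has covered 68% of the way to its product bond order. On average the two breaking bonds stand at 54% of their change in bond order. The blind forecast that the transition state would be central holds: the transition state is central.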